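`CS[C:2]([O:4][CH2:6][C:5](c1ccccn1)=[CH2:7])=[S:8]`

S8-C7 and O4-C6 are the two bonds to look for in `CS[C:2]([O:4][CH2:6][C:5](c1ccccn1)=[CH2:7])=[S:8]>>CS[C:2](=[O:4])[S:8][CH2:7][C:5](c1ccccn1)=[CH2:6]`. The step drawn here, read from left to right, is a [3,3] rearrangement of an O-allylic thiono compound to the S-allylic thiolo compound, drawn as one step. The molecule on the left has a thiocarbonyl carbon, C2, double-bonded to S8 and singly bonded to O4 and to the sulfur of a methylthio group. O4 is attached to the methylene carbon C6, C6 to C5, and C5 carries a double bond to the terminal methylene carbon C7. The molecule on the right has a carbonyl carbon, C2, double-bonded to O4 and singly bonded to S8 and to the sulfur of the methylthio group. S8 is attached to the methylene carbon C7, C7 to C5, and C5 carries a double bond to the terminal methylene carbon C6. The new bond is S8-C7, and O4-C6 is lost. C2-O4 rises to a double bond, and S8-C2 drops to a single bond. In the allylic unit, C6-C5 rises to a double bond, and C5-C7 drops to a single bond. C5, the middle carbon of that unit, bears a pyridine ring on both sides, attached through the ring carbon next to the ring nitrogen. Both levels are run on one set of geometries, from B3LYP-D3(BJ)/def2-SVP; reaction energies are differences between the reactant and the product, each at its lowest located minimum; all energies are electronic energies in the gas phase. This step's reaction energy is -14.1 kcal/mol at B3LYP-D3(BJ)/def2-SVP and -15.7 kcal/mol at ωB97M-V/def2-TZVP: a shift of -1.6 kcal/mol. Among the 344 steps counted for this class, the median shift is -1.3 kcal/mol, with eight of ten between -1.9 kcal/mol and -0.8 kcal/mol; this step, one of those counted, lies inside that span. With a further step of this class in hand, the reaction energy at ωB97M-V/def2-TZVP is estimated as the one at B3LYP-D3(BJ)/def2-SVP less 1.3 kcal/mol; 0.6 kcal/mol is the margin, as far as that span reaches from the median; that margin is on the change of level alone. On this step: -14.1 kcal/mol less 1.3 kcal/mol gives -15.4 kcal/mol; the calculation at ωB97M-V/def2-TZVP has -15.7 kcal/mol, a gap of 0.3 kcal/mol, inside the margin.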